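Look at the reaction as drawn, `CO[C@@:4]12[CH:7]=[CH:1][C@@H:9]([CH2:3][CH2:2]1)[C:10](C#N)=[C:8]2C>>CO[c:4]1[cH:7][cH:1][cH:9][c:10](C#N)[c:8]1C.[CH2:3]=[CH2:2]`, and ask which groups sit at the bridgehead carbons C4 and C9. The step drawn here, read from left to right, is a retro-Diels-Alder loss of an alkene from a bicyclooctadiene to an arene. What do you find on C4? A methoxy group, with C8 beside it carrying a methyl group. And on C9? A single hydrogen, with C10 beside it carrying the cyano group. C8 and C10 share one double bond of the reactant `CO[C@@:4]12[CH:7]=[CH:1][C@@H:9]([CH2:3][CH2:2]1)[C:10](C#N)=[C:8]2C`, C7 and C1 share the other, and C3 and C2 form the saturated bridge of two methylene carbons. Which bonds break? C4-C2 and C9-C3, one at each bridgehead. What becomes of the bridge? C3-C2 rises to a double bond, and those two carbons leave as ethene, `C=C`. And the six remaining carbons? C4, C7, C1, C9, C10 and C8 make up the ring of the arene `CO[c:4]1[cH:7][cH:1][cH:9][c:10](C#N)[c:8]1C`. There C4-C7, C4-C8, C1-C9 and C9-C10 gain double-bond character, and C7-C1 and C10-C8, drawn double in the reactant, become bonds of that ring. The structures are the gas-phase ones throughout, and a solvent model is laid on them in single-point calculations; the level is B3LYP-D3(BJ)/def2-SVP throughout, and the kind of energy is electronic; each barrier stands above the reactant at its lowest located minimum. This step's barrier is 26.8 kcal/mol in the gas phase and 26.5 kcal/mol in a conductor-like polarizable continuum model of toluene: a change of -0.3 kcal/mol. Looking at all 158 counted steps of this class, a median shift of -0.4 kcal/mol is found, and a span of -0.6 kcal/mol to -0.1 kcal/mol for eight of ten; this step, itself counted, lies within that span. Turning to a further step of this class, to get the barrier in the conductor-like model of toluene, take 0.4 kcal/mol off the one in the gas phase; the margin that goes with the estimate is 0.3 kcal/mol (so far does the span reach from its median); the margin takes up the spread of the shift: how near a continuum model comes to a real solvent is another matter; the margin of this class is larger than half of its median shift (0.3 kcal/mol against 0.4 kcal/mol): in eight of ten counted steps the barrier shifts the same way, by -0.6 kcal/mol at one end and -0.1 kcal/mol at the other. Worked through for this step, 26.8 kcal/mol less 0.4 kcal/mol equals 26.4 kcal/mol; the calculation in the conductor-like model of toluene gives 26.5 kcal/mol, and that leaves 0.1 kcal/mol, inside the margin; had nothing been taken off, 0.3 kcal/mol would lie between the two.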